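Which bonds change when the substrate and the isopropyl radical react as in `c1ccc2c(c1)S[C@@H](CC(N2C(=O)[CH:5]=[CH2:1])=O)c1sccc1.C[CH:7]C>>C[CH:7](C)[CH2:1][CH:5]C(N1C(C[C@@H](c2cccs2)Sc2c1cccc2)=O)=O`, how long is the forming bond at the transition state, and what is the barrier?

C1 is a methylene carbon doubly bonded to C5. C5 carries a carbonyl group whose carbon is attached to the ring nitrogen, and that nitrogen also bears a second carbonyl group inside the ring. C7 is the radical carbon and carries two methyl groups. The drawing shows an addition of a carbon radical at the unsubstituted end of an alkene that bears a carbonyl group. C1-C7 forms and C1-C5 falls to a single bond, and the product carries its unpaired electron on C5, next to the carbonyl group.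

The forecaster reasoned that the two methyl groups on C7 would donate electron density and make the radical nucleophilic. It reasoned that the acryloyl carbonyl would compete with the ring carbonyl for the nitrogen lone pair and act as a stronger acceptor. It argued that this would lower the alkene's acceptor orbital and give polar stabilisation by charge transfer from radical to alkene. The forecaster expected contact between the partners to be partly lost at the transition state, which would add a little to the barrier. It reasoned that a new sigma bond replacing a pi bond would make the step clearly exothermic. An early transition state with a long forming bond should come with that.

The alkene in the calculation gives C1-C5 measuring 1.33 Å in the path's first minimum. The computed saddle point has C1-C7 of length 2.41 Å in the transition structure, beside C1-C5 at 1.35 Å at the saddle point. The forecast of 2.31 Å for C1-C7 was 0.10 Å too short. The radical formed in the step shows C1-C7 of length 1.55 Å in the path's last minimum, beside C1-C5 measuring 1.48 Å at the path's end.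

How high is the barrier? OrbMol v2 (a neural network potential) yielded both energies and geometries. The measure is gas-phase electronic energy, from the partners' complex. The computation finds a 4.5 kcal/mol barrier. The blind forecast of 6.5 kcal/mol for the barrier came out 2.0 kcal/mol too high. The energy balance of the step is a reaction energy that comes to -28.7 kcal/mol between the minima at either end. Just one starting arrangement and conformer of the partners was followed. The potential approximates ωB97M-V/def2-TZVPD.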